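How far along its path does the saddle point lie when two ketenes join into a ring, and where does this step stand among others of its class?

Let us begin at the reactant end of the path, before any bond has started to change. Two separate molecules stand there, and they are one and the same compound, methylketene, told apart only by their labels: `C[CH:5]=[C:3]=O` and `C[CH:1]=[C:4]=O`. Take them one at a time. In the one molecule, C5 carries a methyl group and one hydrogen and is doubly bonded to C3, and C3 carries a doubly bonded oxygen and nothing else. The other molecule has the same arrangement: C1 carries a methyl group and one hydrogen and is doubly bonded to C4, and C4 carries the doubly bonded oxygen. Each molecule therefore brings one carbon with a methyl group and one carbon with an oxygen.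

Here is the whole step with its labels: `C[CH:5]=[C:3]=O.C[CH:1]=[C:4]=O>>C[C@H:5]1[C:3](=O)[C@H:1](C)[C:4]1=O`. The step drawn here, read from left to right, is a [2+2] cycloaddition of two ketenes to a cyclobutane-1,3-dione.

Now read across to the product, `C[C@H:5]1[C:3](=O)[C@H:1](C)[C:4]1=O`. Its four ring carbons run C5, C3, C1, C4 and back to C5, a four-membered ring. The ring alternates: C5 and C1 each still carry a methyl group and one hydrogen, and both are drawn as stereocentres, while C3 and C4 each still carry a doubly bonded oxygen. The two methyl-bearing carbons stand opposite each other across the ring, and so do the two carbonyl carbons.

Which bonds have to change? Two bonds form, each between atoms of different molecules. C5-C4 forms between the methyl-bearing carbon of the one ketene and the oxygen-bearing carbon of the other. C3-C1 forms between the oxygen-bearing carbon of the one and the methyl-bearing carbon of the other. Each new bond thus has a methyl-bearing carbon at one end and a carbonyl carbon at the other. Meanwhile C5-C3 drops to a single bond, and C1-C4 drops to a single bond. The two carbon-oxygen double bonds are drawn on both sides of the reaction. That is what the two ends of the path require; the calculation followed the path between them, down from its saddle point.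

How far a bond has come means the share that it has made of its change in Wiberg bond order between the path's two ends; energies are electronic, at B3LYP-D3(BJ)/def2-SVP, in the gas phase, counted from the complex of the two partners. 19.2 kcal/mol is the barrier, -24.8 kcal/mol the reaction energy. At the saddle point C5-C4 measures 1.71 Å (bond order 0.65) and C3-C1 measures 2.69 Å (bond order 0.14). The 68 steps of its class, computed alike, have a median of 39% for how far the two forming bonds have come at the saddle point, and eight of ten lie between 29% and 47%; here it is 42% on the mean: this step lies inside that span. These steps split at their median reaction energy, -27.8 kcal/mol: the more downhill half has its saddle points at a median of 33%, the other half at 43%: in this class the bonds have come less far at the saddle points of the more downhill steps; this step is of the less downhill half. Three classes, computed alike and ordered by their median reaction energies, each with that median and, behind it, the median of how far the bonds have come at its saddle points: a 1,3-dipolar cycloaddition of a nitrile oxide to an alkyne, 118 steps: -76.2 kcal/mol, 18%; this step's class, 68 steps: -27.8 kcal/mol, 39%; an electrocyclic ring opening of a cyclobutenone to a vinylketene, 632 steps: -1.5 kcal/mol, 59%. Of every 100 steps of this step's class 99 have the bond in C5-C4's place further along at the saddle point, 1 the one in C3-C1's place, and in 0 the two are level or no call can be made; in this step C5-C4 is the further along.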